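The forecaster thought of an aromatic Claisen rearrangement on seeing the structures. The reactant `[CH2:1]=[CH:2][CH2:3][O:4][c:9]1c[cH:12][cH:7][c:6](-c2cccc(F)c2)[cH:11]1` carries an allyl chain on O4, and O4 sits on C9 of a ring that also bears a fluorophenyl group on C6. C11 stands between C9 and C6. To reach the product `[CH2:3]=[CH:2][CH2:1][C@@H:11]1[C:9](=[O:4])C=[CH:12][CH:7]=[C:6]1c1cccc(F)c1`, O4-C3 breaks and C11-C1 forms, C9-O4 rises to a double bond, C3-C2 rises to a double bond and C2-C1 drops to a single bond.

What should this step cost, and what should its transition state look like? The forecaster reasoned that the aryl group next to C11 would add to the barrier of the unsubstituted ether. It argued that giving up the aromatic ring would place the transition state somewhat later than in aliphatic analogues. It expected the breaking carbon-oxygen bond to be clearly stretched by then. The forming carbon-carbon bond should be still long but engaged. The forecaster concluded that the transition state would be central overall.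

What does the transition state look like in the calculation? The optimised structure is a saddle point with a single imaginary frequency of 383i cm-1. Its shape is a chair, with six of the nine labelled atoms in the ring.

How long is the forming bond there? The path closes with C11-C1 measuring 1.57 Å at the product end of the path, and the saddle point has C11-C1 measuring 2.20 Å at the transition state. The forecast of 2.25 Å for C11-C1 came out 0.05 Å too long, which counts as a hit.

And the breaking bond? The ether opens the path with O4-C3 measuring 1.42 Å at the reactant end of the path, and the saddle point has O4-C3 measuring 2.11 Å at the transition state. The forecast of 1.95 Å for O4-C3 came out 0.16 Å too short.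

How high is the climb? Unless something else is named, an energy here is a free energy (harmonic, 1 atm) at ωB97M-V/def2-TZVP on geometries from B3LYP-D3(BJ)/def2-SVP in the gas phase, and a barrier is counted from the reactant at its lowest located minimum. For the change as a whole, the calculation arrives at a reaction energy in free energy (harmonic, 1 atm) between the separate, relaxed molecules of the two sides at ωB97M-V/def2-TZVP//B3LYP-D3(BJ)/def2-SVP in the gas phase that comes to 7.6 kcal/mol. The surroundings are the next matter. Going from the gas phase to the SMD (solvation model based on density) continuum model of toluene at B3LYP-D3(BJ)/def2-SVP, in electronic energy, moves the barrier, counted from the reactant at its lowest located minimum, by 0.5 kcal/mol, which counts as about the same. Going from the gas phase to a conductor-like polarizable continuum model of acetonitrile at B3LYP-D3(BJ)/def2-SVP, in electronic energy, lowers the barrier, counted from the reactant at its lowest located minimum, by 1.6 kcal/mol. Now the climb itself, taken method by method. Keeping the structures of the saddle point and of the minima on both sides as B3LYP-D3(BJ)/def2-SVP gave them, the barrier in free energy (harmonic, 1 atm) above the reactant at its lowest located minimum in the gas phase is 33.2 kcal/mol at B3LYP-D3(BJ)/def2-SVP, 31.1 kcal/mol at B3LYP-D3(BJ)/def2-TZVP, 36.3 kcal/mol at PBE0-D3(BJ)/def2-SVP, 37.5 kcal/mol at ωB97X-D/6-311+G(d,p) and 39.2 kcal/mol at ωB97M-V/def2-TZVP. The blind forecast of 33.0 kcal/mol for the barrier in free energy (harmonic, 1 atm) above the reactant at its lowest located minimum at ωB97M-V/def2-TZVP//B3LYP-D3(BJ)/def2-SVP in the gas phase came out 6.2 kcal/mol too low.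

One question remains: where along the path does the saddle point stand? Bond orders are Wiberg bond orders in the IAO basis and charges are IAO charges, at B3LYP-D3(BJ)/def2-SVP. The two bonds that form and break appear as C11-C1 with a bond order of 0.37 at the transition state and O4-C3 with a bond order of 0.30. The allyl chain has C3-C2 with a bond order of 1.51 and C2-C1 with a bond order of 1.43. On the ring side stand C9-O4 with a bond order of 1.44, C11-C9 with a bond order of 1.18 and C6-C11 with a bond order of 1.22. Round the ring come C7-C6 with a bond order of 1.51 and C12-C7 with a bond order of 1.30. The oxygen starts as O4 with a charge of -0.33 e at the reactant end of the path and appears as O4 with a charge of -0.45 e at the transition state. C11-C1 has covered 40% of the way to its product bond order, and O4-C3 has covered 68% of the way to its product bond order. Of the stretching of the two forming and breaking bonds in the imaginary mode, C11-C1 makes up 49%. Along the path the bonds change in one stage. The two forming and breaking bonds have made 54% of their change in bond order on average at the transition state. The blind forecast that the transition state would be central holds: the saddle point is central.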